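Student: Which bonds have to be made and broken to turn the open chain into the ring in `C/[CH:5]=[C:6](O)\[C:4](O)=[N:1]\N>>C[CH:5]1[N:1](N)[C:4](O)=[C:6]1O`?

Tutor: One bond is made outright, C5-N1, and the other three, C6-C5, C4-C6 and C4-N1, change their order. Sorted by what happens to the bonds, this step stands with steps that start from one molecule, from a public data set, recomputed at one level, in which likewise a carbon-nitrogen bond forms, a carbon-carbon single bond becomes a double bond, a carbon-carbon double bond becomes a single bond and a carbon-nitrogen double bond becomes a single bond. The class takes in which changing bonds share an atom and leaves out all else in a structure; in size the members go up to 9 non-hydrogen atoms.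

Start with the reactant. Its backbone runs C5, C6, C4, N1, with a double bond between C5 and C6, a single bond between C6 and C4, and a double bond between C4 and N1. At one end of that backbone, C5 carries a methyl group and one hydrogen. C6 and C4 each carry a hydroxyl group. At the other end, N1 carries an amino group.

The new bond joins the two ends of the backbone: C5-N1 forms and closes a four-membered ring. C6-C5 drops to a single bond, C4-N1 drops to a single bond, and C4-C6 rises to a double bond. In the product, C5 is a saturated ring carbon bearing the methyl group and its hydrogen, and N1 is a ring nitrogen bonded to C4, C5 and the amino nitrogen. The one double bond of the ring now links the two hydroxyl-bearing carbons.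

In this class one molecule passes through the saddle point; level, geometries and harmonic frequencies: B3LYP-D3(BJ)/def2-SVP, gas phase; both barriers count from the minimum at the reactant end of the path. No vibration is ever at rest; what all of them keep at absolute zero is the zero-point energy, and its change enters the barrier. This step has an electronic barrier of 52.1 kcal/mol; with zero-point energy it stands at 50.8 kcal/mol: a correction of -1.3 kcal/mol. Four in five of 212 counted steps of the class show a correction from -2.0 kcal/mol to -0.8 kcal/mol, median -1.3 kcal/mol; this step's correction lies inside that range. With only the electronic barrier of a further step in hand: take off 1.3 kcal/mol, keep 0.7 kcal/mol as margin; at least four of five counted steps lay inside. 52.1 kcal/mol less 1.3 kcal/mol leaves 50.8 kcal/mol; computed: 50.8 kcal/mol; the gap, 0.0 kcal/mol, lies inside the margin.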